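`COC[C@H:7](C)[CH2:1][O:2][C:6](C)=[O:3]`

A ring of six reacting atoms at the saddle point, running H7, C7, C1, O2, C6 and O3, holds every bond that changes in `COC[C@H:7](C)[CH2:1][O:2][C:6](C)=[O:3]>>COC[C:7](C)=[CH2:1].C[C:6](=[O:2])[OH:3]`. The step drawn here, read from left to right, is an ester pyrolysis (syn elimination of an acid from a carboxylic or carbonic ester). The reactant `COC[C@H:7](C)[CH2:1][O:2][C:6](C)=[O:3]` is an acetate ester. Its carbonyl carbon C6 bears a methyl group, a double bond to O3 and a single bond to O2. O2 links C6 to the methylene carbon C1, and C1 is joined to C7. C7 is the stereocentre of the molecule: beside C1 it bears H7, a methyl group and a methoxymethyl group. H7 thus stands on the carbon adjacent to C1, the carbon that bears the ester oxygen O2, and the carbonyl oxygen O3 bears no hydrogen in the reactant. Of the six bonds around the ring at the saddle point, one forms, two break and three change their order. The H7-C7 bond breaks and the H7-O3 bond forms, so H7 ends on oxygen. The C1-O2 bond breaks, which parts the alkyl side of the ester from its acid side. C7-C1 rises to a double bond, and this gives the alkene `[CH2:1]=[C:7](C)COC`, in which C1 is a methylene end and C7 is no stereocentre. O2-C6 rises to a double bond and C6-O3 drops to a single bond, so the two oxygens exchange their roles in acetic acid `C[C:6](=[O:2])[OH:3]`: O2 is the carbonyl oxygen and O3 the hydroxyl oxygen. The methoxymethyl group on C7 and the methyl group on C6 stand unchanged on both sides of the arrow. Both barriers count from the reactant at its lowest located minimum, at B3LYP-D3(BJ)/def2-SVP in the gas phase, with geometries and harmonic frequencies of that level; in this class one molecule passes through the saddle point. Added here is the change in zero-point energy, the energy that a molecule's vibrations keep even at absolute zero. The barrier goes from 50.0 kcal/mol in electronic energy to 45.0 kcal/mol with zero-point energy: by -5.0 kcal/mol. 208 reactions of the class are counted: their median correction is -4.7 kcal/mol, and four of five run from -5.1 kcal/mol to -4.2 kcal/mol. What to try on a further reaction of the class: take off 4.7 kcal/mol, allow a margin of 0.5 kcal/mol; at least four cases in five stayed inside that. For this reaction the median correction gives 45.3 kcal/mol, the computed barrier 45.0 kcal/mol: a gap of 0.3 kcal/mol, inside the margin.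

How often such an estimate holds was counted on some computed cases of the class; for further cases it may hold less often.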